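The forecaster could see the structures, the bonds that change, the level and the medium, and it could see no number from the calculation. So let us stand where it stood. We draw the reactant, `[CH2:3]=[C:6](OC)[O:4][CH2:1]/[CH:9]=[CH:7]/c1ccc(O)cc1`, and the product, `[CH2:1]=[CH:9][C@H:7]([CH2:3][C:6](=[O:4])OC)c1ccc(O)cc1`. In the reactant C6 carries the methoxy group, O4 and the methylene end C3. O4 links C6 to C1, and the chain runs on from C1 through C9 to C7, which carries the phenol ring. On the way to the product, C3-C7 forms and O4-C1 breaks. C6-O4 rises to a double bond and C1-C9 rises to a double bond, while C3-C6 and C9-C7 each drop to a single bond. The six atoms C3, C6, O4, C1, C9 and C7 make up the ring of the transition state, a chair.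

From these structures the forecaster reasoned that this shift should be a facile one. It thought that the methoxy oxygen on C6 would stabilize the developing carbonyl. It reasoned that C3 would be electron rich and that the aryl group on C7 would polarize the alkene to accept it. The forecaster argued that a carbon-carbon sigma bond and a carbonyl pi bond in place of a carbon-oxygen sigma bond and a carbon-carbon pi bond would make the step strongly exothermic. From that it expected an early transition state and a low electronic barrier. The forecaster pictured the polar O4-C1 as already stretched at the transition state and C3-C7 as still long. It thought that conjugation of C7 with the aryl ring would delay bond formation at that carbon.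

Now we turn to the calculation, and first to how we count energies: barriers are counted from the reactant at its lowest located minimum; unless something else is named they are given in electronic energy, in the gas phase, at ωB97M-V/def2-TZVP//B3LYP-D3(BJ)/def2-SVP. The balance of the whole step is a reaction energy in electronic energy between the separate, relaxed molecules of the two sides at ωB97M-V/def2-TZVP//B3LYP-D3(BJ)/def2-SVP in the gas phase that comes to -34.0 kcal/mol. The climb to the saddle point is a 24.1 kcal/mol barrier in electronic energy above the reactant at its lowest located minimum at ωB97M-V/def2-TZVP//B3LYP-D3(BJ)/def2-SVP in the gas phase. The blind forecast of 22.0 kcal/mol for the barrier in electronic energy above the reactant at its lowest located minimum at ωB97M-V/def2-TZVP//B3LYP-D3(BJ)/def2-SVP in the gas phase was 2.1 kcal/mol too low.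

Let us look at the saddle point itself, which has a single imaginary frequency of 383i cm-1. The path runs in one stage. At the breaking bond we read an O4-C1 distance of 1.44 Å at the reactant end of the path, and the saddle point brings an O4-C1 distance of 1.92 Å at the transition state. The forecast of 2.00 Å for O4-C1 was 0.08 Å too long, which counts as a hit. Over at the forming bond, the product has a C3-C7 distance of 1.55 Å at the product end of the path, and the saddle point has a C3-C7 distance of 2.54 Å at the transition state. The forecast of 2.25 Å for C3-C7 was 0.29 Å too short.

To follow the bonds around the ring we now need one measure for all of them: by bond order is meant the Wiberg bond order in the IAO basis, by charge the IAO charge, at B3LYP-D3(BJ)/def2-SVP. The two bonds that form and break appear with C3-C7 with a bond order of 0.22 at the transition state and O4-C1 with a bond order of 0.43. Around C6 we find C6-O4 with a bond order of 1.33 and C3-C6 with a bond order of 1.50. Along the allyl chain we find C1-C9 with a bond order of 1.38 and C9-C7 with a bond order of 1.51. We write the progress of the main pair on the board: C3-C7 has made 23% of its change in bond order, and O4-C1 has made 52% of its change in bond order. O4-C1 is further along than C3-C7 at the transition state. Next comes the motion across the saddle point: of the stretching of the two forming and breaking bonds in the imaginary mode, O4-C1 makes up 67%. On average the two forming and breaking bonds stand at 37% of their change in bond order at the transition state. The blind forecast that the transition state would be early holds: the saddle point is early.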